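`C[C:8](c1ccccc1)=[N+:6]=[N-:7].N#C[C:5]#[C:1]C#N`

Take the ring of five atoms in which the bonds change: C8, N6 and N7 on one side, C1 and C5 on the other. Count them again: three atoms come from one molecule, two from the other, and that makes five. A sceptic then checks what is actually drawn. The reaction as drawn is `C[C:8](c1ccccc1)=[N+:6]=[N-:7].N#C[C:5]#[C:1]C#N>>C[C@@:8]1(c2ccccc2)[N:6]=[N:7][C:1](C#N)=[C:5]1C#N`. The step drawn here, read from left to right, is a 1,3-dipolar cycloaddition of a diazo compound to an alkyne.

Read the left-hand side atom by atom. In `C[C:8](=[N+:6]=[N-:7])c1ccccc1`, C8 carries a methyl group and a phenyl group and is joined by a double bond to N6, which bears the formal positive charge. N6 is joined by a double bond to N7, which bears the formal negative charge. In `N#C[C:5]#[C:1]C#N`, C1 and C5 are joined by a triple bond, and each of them carries one cyano group.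

Now the right-hand side, `C[C@@:8]1(c2ccccc2)[N:6]=[N:7][C:1](C#N)=[C:5]1C#N`, atom by atom as well. C8 keeps its methyl and phenyl groups and is bonded to N6 and to C5, which gives it four different neighbours. N6 and N7 are joined by a double bond, N7 is bonded to C1, and C1 and C5 are joined by a double bond, each still carrying its cyano group. Two bonds form: C8-C5 and N7-C1. C8-N6 drops to a single bond. C5-C1 is triple on the left and double on the right.

A drawing is a claim, and a claim needs numbers. The setting, unless another is named: electronic energy, B3LYP-D3(BJ)/def2-SVP, the gas phase, with a barrier measured from the complex of the two partners. Bond orders are Wiberg bond orders in the IAO basis.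

Look at the two pairs that the new bonds join, C8 with C5 and N7 with C1. What separates each pair at a point close to the reactant end of the stretch? At 4% of the stretch of the path in which the bonds change, the electronic energy at B3LYP-D3(BJ)/def2-SVP in the gas phase is 5.4 kcal/mol above the complex of the two partners, with C8-C5 at 2.63 Å (bond order 0.08), N7-C1 at 2.63 Å (0.07).

Where along the path does the transition state lie? The transition state is reached at 36% of the stretch of the path in which the bonds change.

How high is that saddle point? The climb comes out as a 10.5 kcal/mol barrier at B3LYP-D3(BJ)/def2-SVP in the gas phase, in electronic energy, above the complex of the two partners, beside a 9.5 kcal/mol barrier at ωB97M-V/def2-TZVP//B3LYP-D3(BJ)/def2-SVP in the gas phase, in electronic energy, above the complex of the two partners.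

Is that transition state early or late? Early or late is judged here by the bond orders: on average the two forming bonds have come 25% of their way at the transition state (early under 40%, late over 60%), which makes it early; the place on the way, in per cent of the stretch, is a second measure. Along the path the bonds change in one stage.

Back to C8 and C5, and to N7 and C1. What do these two pairs show at a point beyond the transition state? At 48% of the stretch of the path in which the bonds change, the electronic energy at B3LYP-D3(BJ)/def2-SVP in the gas phase is 8.6 kcal/mol above the complex of the two partners, with C8-C5 at 2.08 Å (bond order 0.45), N7-C1 at 2.15 Å (0.39). The point at 48% of that stretch is not the path's end: its energy stands 46.7 kcal/mol above the minimum at the product end of the path. The calculation gives a -38.1 kcal/mol reaction energy at B3LYP-D3(BJ)/def2-SVP in the gas phase, in electronic energy, between the minima at the two ends of the path. On the same geometries the more reliable ωB97M-V/def2-TZVP gives this step a reaction energy of -49.7 kcal/mol.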